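`C[S@@:8](=[O:2])[C@@:5]1(Cc2ccccc2)CC[CH2:4]1`

A: S8 carries a methyl group and O2, and it is bonded to C5. C5 also bears a benzyl group and belongs to a four-membered carbon ring, and its ring neighbour C4 bears H4. The step as drawn is `C[S@@:8](=[O:2])[C@@:5]1(Cc2ccccc2)CC[CH2:4]1>>C[S:8][OH:2].c1ccc(C[C:5]2=[CH:4]CC2)cc1`. As drawn, from left to right, this step is a sulfoxide syn elimination.

B: What must change between the two sides?

A: H4-O2 forms, H4-C4 breaks and C5-S8 breaks, while C4-C5 rises to a double bond and S8-O2 drops to a single bond. Two molecules stand on the right: one holds S8, O2 and H4, and the other keeps the four-membered ring and the benzyl group.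

B: What would one expect from the structures alone?

A: The forecaster reasoned that the carbon-sulfur bond was weak. It reasoned that the new double bond and the new oxygen-hydrogen bond would compensate for the bonds lost. The forecaster expected the trisubstituted double bond to lower the barrier. The forecaster thought the compressed ring angles would add some cost at the transition state. The forecaster expected a double bond in a four-membered ring to raise the product energy. It expected a mildly positive reaction energy.

B: How high is the climb, and counted how?

A: Unless something else is named, an energy here is an electronic energy at ωB97M-V/def2-TZVP on geometries from B3LYP-D3(BJ)/def2-SVP in the gas phase and a barrier is counted from the reactant at its lowest located minimum. The calculation gives a 39.2 kcal/mol barrier above the reactant at its lowest located minimum, in electronic energy at ωB97M-V/def2-TZVP//B3LYP-D3(BJ)/def2-SVP in the gas phase. The blind forecast of 31.0 kcal/mol for the barrier in electronic energy above the reactant at its lowest located minimum at ωB97M-V/def2-TZVP//B3LYP-D3(BJ)/def2-SVP in the gas phase was 8.2 kcal/mol too low.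

B: Now go through the other kinds of energy.

A: The ladder starts with a 34.8 kcal/mol barrier above the reactant at its lowest located minimum, in electronic energy with zero-point energy at ωB97M-V/def2-TZVP//B3LYP-D3(BJ)/def2-SVP in the gas phase. Its next rung is a 35.0 kcal/mol barrier above the reactant at its lowest located minimum, in enthalpy at ωB97M-V/def2-TZVP//B3LYP-D3(BJ)/def2-SVP in the gas phase.

B: And the free energy of activation?

A: That quantity is the difference in free energy between the saddle point and the reactant. The harmonic treatment yields a 33.9 kcal/mol barrier above the reactant at its lowest located minimum, in free energy (harmonic, 1 atm) at ωB97M-V/def2-TZVP//B3LYP-D3(BJ)/def2-SVP in the gas phase. The treatment of the low modes brings a 34.3 kcal/mol barrier above the reactant at its lowest located minimum, in free energy (low modes after Grimme, 1 atm) at ωB97M-V/def2-TZVP//B3LYP-D3(BJ)/def2-SVP in the gas phase.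

B: What about the standard state?

A: The harmonic entry there is a 33.9 kcal/mol barrier above the reactant at its lowest located minimum, in free energy (harmonic, 1 M) at ωB97M-V/def2-TZVP//B3LYP-D3(BJ)/def2-SVP in the gas phase. Its counterpart is a 34.3 kcal/mol barrier above the reactant at its lowest located minimum, in free energy (low modes after Grimme, 1 M) at ωB97M-V/def2-TZVP//B3LYP-D3(BJ)/def2-SVP in the gas phase.

B: Keep the structures and vary the method. What comes out?

A: One set of structures, the saddle point and the minima on both sides as optimised at B3LYP-D3(BJ)/def2-SVP, gives a barrier in electronic energy above the reactant at its lowest located minimum in the gas phase of 26.9 kcal/mol at B3LYP-D3(BJ)/def2-SVP, 28.1 kcal/mol at B3LYP/6-31G(d), 34.8 kcal/mol at M06-2X/6-31G(d), 35.4 kcal/mol at PBE0-D3(BJ)/def2-TZVP and 39.2 kcal/mol at ωB97M-V/def2-TZVP.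

B: And each shift against the level of the geometries?

A: Taken in turn, in electronic energy in the gas phase, the change from B3LYP-D3(BJ)/def2-SVP to B3LYP/6-31G(d)//B3LYP-D3(BJ)/def2-SVP raises the barrier, counted from the reactant at its lowest located minimum, by 1.2 kcal/mol. Next, in electronic energy in the gas phase, the change from B3LYP-D3(BJ)/def2-SVP to M06-2X/6-31G(d)//B3LYP-D3(BJ)/def2-SVP raises the barrier, counted from the reactant at its lowest located minimum, by 7.9 kcal/mol. Finally, in electronic energy in the gas phase, the change from B3LYP-D3(BJ)/def2-SVP to PBE0-D3(BJ)/def2-TZVP//B3LYP-D3(BJ)/def2-SVP raises the barrier, counted from the reactant at its lowest located minimum, by 8.5 kcal/mol.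

B: Where does the step lead?

A: The step has a reaction energy that comes to 16.6 kcal/mol between the minima at the two ends of the path, in electronic energy at ωB97M-V/def2-TZVP//B3LYP-D3(BJ)/def2-SVP in the gas phase. The geometry's own level finds a reaction energy that comes to 8.1 kcal/mol between the minima at the two ends of the path, in electronic energy at B3LYP-D3(BJ)/def2-SVP in the gas phase. The calculation also holds a reaction energy that comes to 23.4 kcal/mol between the separate, relaxed molecules of the two sides, in electronic energy at ωB97M-V/def2-TZVP//B3LYP-D3(BJ)/def2-SVP in the gas phase. The blind forecast of 6.0 kcal/mol for the reaction energy in electronic energy between the separate, relaxed molecules of the two sides at ωB97M-V/def2-TZVP//B3LYP-D3(BJ)/def2-SVP in the gas phase was 17.4 kcal/mol too low.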